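Which bonds have to be made here, and which broken? Start from the step as drawn: `[cH:9]1[cH:10][n:6][n:11][cH:7][n:5]1.COC(=O)O[CH:4]=[CH2:2]>>COC(=O)O[C@H:4]1[C@@H:7]2[N:11]=[N:6][C@@H:10]([CH:9]=[N:5]2)[CH2:2]1`.

The step drawn here, read from left to right, is a Diels-Alder reaction of an azine with an alkene or allene.

What are the two molecules on the left? `[cH:9]1[cH:10][n:6][n:11][cH:7][n:5]1` is a triazine, a six-membered ring of three carbon atoms, C7, C9 and C10, and three nitrogen atoms, N5, N6 and N11. `[CH2:2]=[CH:4]OC(=O)OC` is vinyl methyl carbonate, with its double bond between C2 and C4.

Which atoms react? C7 and C10 stand opposite each other in the ring, and each bears one hydrogen. C2 is a methylene end, and C4 bears one hydrogen and the oxygen of the methyl carbonate group. C10-C2 forms and C7-C4 forms, which places the oxygen-bearing carbon on C7. Those are the two new bonds, and as drawn no bond breaks outright.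

What becomes of the double bonds? C2-C4 drops to a single bond. In the ring, C10-N6, N11-C7, C9-C10 and C7-N5 each drop to a single bond, while N6-N11 and C9-N5 each rise to a double bond.

And the right-hand side? `COC(=O)O[C@@H:4]1[CH2:2][C@@H:10]2[CH:9]=[N:5][C@H:7]1[N:11]=[N:6]2` is one bicyclic molecule, with C7 and C10 as its bridgeheads and three bridges of two atoms each between them.

Each reaction energy is the difference between the separate, relaxed molecules of the two sides: what the product side has, less what the reactant side has; geometries, harmonic frequencies and energies are all computed at B3LYP-D3(BJ)/def2-SVP in the gas phase; the class is one in which two molecules become one; 298.15 K, every species an ideal gas at 1 atm. For this step the calculation gives a reaction energy of -14.8 kcal/mol in electronic energy and of 3.3 kcal/mol in free energy: its correction is +18.1 kcal/mol. The entropy term alone comes to +15.0 kcal/mol: the product is one molecule where two moved and turned freely, and that motion is now vibration; the rest of the correction, +3.1 kcal/mol, is zero-point energy and thermal enthalpy. Across all classes, over 22,021 computed steps in which two molecules become one (none larger than 28 non-hydrogen atoms), the corrections have their median at +18.1 kcal/mol; +16.1 kcal/mol to +19.7 kcal/mol holds four in five; a step of an unknown class can go by this: add 18.1 kcal/mol to its electronic reaction energy, give or take 2.0 kcal/mol. That margin comes from the classes counted, most of them cycloadditions, and does not hold for every class: many steps that join two molecules add only about 15 kcal/mol. Among 586 counted steps of this class the median correction is +18.7 kcal/mol; +17.4 kcal/mol to +20.2 kcal/mol holds four in five; this step lies inside that range. On a further step of the class the estimate of the reaction energy in free energy is its electronic reaction energy plus 18.7 kcal/mol, give or take 1.5 kcal/mol, as far as that range reaches from the median; both margins are on the correction between the two kinds of energy, neither on the level's own error. For this step the coarser estimate, 3.3 kcal/mol, meets the computed value to the tenth. By the class's rule the estimate is -14.8 kcal/mol plus 18.7 kcal/mol, or 3.9 kcal/mol: a gap of 0.6 kcal/mol to the computed 3.3 kcal/mol, inside that rule's margin of 1.5 kcal/mol; the nearer estimate is the coarser one. With the geometries unchanged, a better level, ωB97M-V/def2-TZVP, gives this step an electronic reaction energy of -18.7 kcal/mol. In free energy that makes -0.6 kcal/mol, too near zero to call uphill or downhill.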